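Two groups mark the outer atoms of the reaction `C/[CH:8]=[CH:7]/[CH2:3][O:6]/[CH:4]=[CH:1]/c1ccc([N+](=O)[O-])cc1>>C[C@H:8]([CH:7]=[CH2:3])[C@H:1](c1ccc([N+](=O)[O-])cc1)[CH:4]=[O:6]`: a methyl group sits on C8 and a para-nitrophenyl group sits on C1. Next to C8 stands C7, joined to it by a double bond, and C7 carries the methylene carbon C3. C3 is bonded to the ether oxygen O6. On its other side O6 is bonded to C4, and C4 is joined to C1 by a double bond. C8, C7, C3, O6, C4 and C1 make a chain of six atoms with a carbon-carbon double bond at each end. In the product C1 and C8 are neighbouring carbons, both drawn as stereocentres: C1 holds the para-nitrophenyl group and the aldehyde carbon C4, and C8 holds the methyl group and the vinyl carbon C7.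

As drawn, from left to right, this step is a Claisen-type [3,3]-sigmatropic rearrangement of an allyl vinyl or allyl aryl ether, sulfide or amine.

A comparison of the two sides gives the bond changes. C1-C8 forms and O6-C3 breaks. C4-O6 rises to a double bond and C3-C7 rises to a double bond, while C1-C4 drops to a single bond and C7-C8 drops to a single bond. The bond that breaks, O6-C3, is the central bond of the chain, and the bond that forms, C1-C8, links its two ends. The reacting atoms form a ring of six atoms at the transition state, a chair.

Two conventions are needed to follow the path. Unless something else is named, an energy here is an electronic energy at B3LYP-D3(BJ)/def2-SVP in the gas phase and a barrier is counted from the minimum at the reactant end of the path. The bond orders are of Wiberg's kind, in the IAO basis and the charges are IAO charges.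

On the path, the atoms to watch are C1 and C8 at the ends of the chain and O6 and C3 at its centre. At 27% of the stretch of the path in which the bonds change, the electronic energy at B3LYP-D3(BJ)/def2-SVP in the gas phase is 23.0 kcal/mol above the minimum at the reactant end of the path, with C1-C8 at 2.57 Å (bond order 0.14), O6-C3 at 1.87 Å (0.52).

Where does the transition state lie? 40% of the stretch of the path in which the bonds change lies before the transition state. How high is the barrier at that saddle point? The calculation finds a barrier of 24.6 kcal/mol in electronic energy above the minimum at the reactant end of the path at B3LYP-D3(BJ)/def2-SVP in the gas phase. Beside it stands a barrier of 30.3 kcal/mol in electronic energy above the minimum at the reactant end of the path at ωB97M-V/def2-TZVP//B3LYP-D3(BJ)/def2-SVP in the gas phase. How far have the bond changes come at the transition state? Judged by how far the bond changes have come at the transition state, 46% on average (under 40% early, over 60% late), the transition state is central; the per cent of the stretch says where it lies on the way, which is another measure.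

The path has a single stage. Do C1-C8 and O6-C3 change together or one after the other? Along the path O6-C3 changes before C1-C8. At what points of the stretch do the two bonds reach the middle of their change? O6-C3 reaches half of its change at 31% of the stretch of the path in which the bonds change, and C1-C8 reaches half of its change at 61% of that stretch. Which bond is further along at the transition state? O6-C3 is further along than C1-C8 at the transition state.

Beyond the transition state, the atoms to watch remain C1, C8, O6 and C3. At 96% of the stretch of the path in which the bonds change, the electronic energy at B3LYP-D3(BJ)/def2-SVP in the gas phase is 3.2 kcal/mol above the minimum at the reactant end of the path, with C1-C8 at 1.71 Å (bond order 0.85), O6-C3 at 2.55 Å (0.03). The path goes on beyond the point at 96% of that stretch: the energy there is still 11.3 kcal/mol above the minimum at the product end of the path. The step has a -8.1 kcal/mol reaction energy in electronic energy between the minima at the two ends of the path at B3LYP-D3(BJ)/def2-SVP in the gas phase.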